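Where on the path does the saddle point of this step lie, and how much does reaching it cost? I start with the drawing: `FC(F)[C:2]#[N+:8][S-:4].C1C[C:5](=[O:6])CCO1>>FC(F)[C:2]1=[N:8][S:4][C:5]2(CCOCC2)[O:6]1`. As drawn, from left to right, this step is a 1,3-dipolar cycloaddition of a nitrile sulfide to a carbonyl group. Partner A is `FC(F)[C:2]#[N+:8][S-:4]`, which bears C2, S4 and N8, and partner B is `[O:6]=[C:5]1CCOCC1`, which bears C5 and O6.

Now I read the structures. Two bonds form: C2-O6 and S4-C5. O6-C5 drops to a single bond. C2-N8 is drawn triple on the left and double on the right. The product carries a five-membered ring and a six-membered ring, and the two rings share one carbon. That shared carbon is C5, which also keeps its two ring methylene neighbours. C2 carries the difluoromethyl group. In partner A, N8 is drawn with a formal plus charge and S4 with a formal minus charge.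

Three questions are open for me. Which pair of frontier orbitals lies closer? How far have the two new bonds come at the saddle point? How high is the climb?

I take the orbitals now. The gap from the HOMO of partner A to the LUMO of partner B at B3LYP-D3(BJ)/def2-SVP, 5.9 eV, is larger than the gap from the HOMO of partner B to the LUMO of partner A at B3LYP-D3(BJ)/def2-SVP, 5.3 eV.

Next comes the geometry. The two new contacts are still open in the saddle structure, with 1.93 Å for C2-O6 and 2.65 Å for S4-C5 at the transition state. I need the end point for comparison. The finished ring has C2-O6 at 1.35 Å at the product end of the path and S4-C5 at 1.88 Å.

Lengths alone leave progress unmeasured, so I fix my terms: by bond order is meant the Wiberg bond order in the IAO basis, by charge the IAO charge, at B3LYP-D3(BJ)/def2-SVP. The bond order of C2-O6 at the transition state, 0.31, and that of S4-C5, 0.31, are about the same. In terms of progress, the two forming bonds have made 32% of their change in bond order on average at the transition state. I check the two drawn multiple bonds as well, and the saddle structure has a C2-N8 bond order of 2.23 and an O6-C5 bond order of 1.51.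

That settles the first part of my question. The saddle point is early. The path runs in one stage.

Now I turn to the cost. Unless something else is named, an energy here is an enthalpy at ωB97M-V/def2-TZVP on geometries from B3LYP-D3(BJ)/def2-SVP in the gas phase, and a barrier is counted from the complex of the two partners. The climb comes out as a 14.1 kcal/mol barrier in enthalpy above the complex of the two partners at ωB97M-V/def2-TZVP//B3LYP-D3(BJ)/def2-SVP in the gas phase. Where does the step end? The calculation places the closed ring at a reaction energy of -35.1 kcal/mol in enthalpy between the minima at the two ends of the path at ωB97M-V/def2-TZVP//B3LYP-D3(BJ)/def2-SVP in the gas phase.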